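One bond has to be made in `CC(=O)N(C)[C:2](=[CH2:8])[CH-:7][N+:4]#[C:5]C>>CC(=O)N(C)[C:2]1=[CH:7][N:4]=[C:5](C)[CH2:8]1`: C5-C8 forms, and no bond breaks. The other changes are changes of drawn multiplicity. C2-C8 drops to a single bond, C7-C2 rises to a double bond, and C5-N4, drawn as a triple bond on the left, is drawn as a double bond on the right.

On the left the reacting atoms stand in an open chain. The methylene end C8 is doubly bonded to C2, C2 is joined to C7, C7 is joined to N4, and N4 is triply bonded to C5. C7 carries one hydrogen and a formal negative charge, and N4 carries a formal positive charge. C2 also bears a nitrogen with a methyl group and an acetyl group, and C5 bears a methyl group. C8 and C5 stand at the two ends of this chain, and C5-C8 closes the ring.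

The molecule on the right holds a five-membered ring and carries no formal charge. Its ring atoms are C2, C7, N4, C5 and C8. C8 keeps its two hydrogens and C7 its one, while the substituted nitrogen stays on C2 and the methyl group stays on C5. C5 now has three neighbours, where the left-hand drawing gives it two.

The step drawn here, read from left to right, is a 1,5-electrocyclisation of a C-vinyl nitrile ylide.

Along the path the bonds change in one stage.

The path can now be followed from the reactant end. The bond orders are of Wiberg's kind, in the IAO basis. The level is B3LYP-D3(BJ)/def2-SVP in the gas phase and the energies are given in electronic energy, unless something else is named; a barrier is counted from the minimum at the reactant end of the path. The two atoms to watch are C5 and C8, the atoms of the new bond. 3% into the stretch of the path in which the bonds change, the electronic energy at B3LYP-D3(BJ)/def2-SVP in the gas phase stands at 8.8 kcal/mol above the minimum at the reactant end of the path; C5-C8 is 2.75 Å long (bond order 0.15).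

Where on the path does the transition state lie? The transition state comes at 28% of the stretch of the path in which the bonds change.

How far has the bond change come at that saddle point? Judged by how far the bond change has come at the transition state, 22% (under 40% early, over 60% late), the transition state is early; the per cent of the stretch says where it lies on the way, which is another measure.

How high is the barrier? The calculation finds an 11.1 kcal/mol barrier in electronic energy above the minimum at the reactant end of the path at B3LYP-D3(BJ)/def2-SVP in the gas phase. Beside that figure stands an 8.5 kcal/mol barrier in electronic energy above the minimum at the reactant end of the path at ωB97M-V/def2-TZVP//B3LYP-D3(BJ)/def2-SVP in the gas phase.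

Now look again at C5 and C8. 48% into the stretch of the path in which the bonds change, the electronic energy at B3LYP-D3(BJ)/def2-SVP in the gas phase stands at 7.7 kcal/mol above the minimum at the reactant end of the path; C5-C8 is 2.24 Å long (bond order 0.52).

At 48% of that stretch the path is not yet at its end: the energy there lies 49.4 kcal/mol above the minimum at the product end of the path. The step has a reaction energy in electronic energy between the minima at the two ends of the path at B3LYP-D3(BJ)/def2-SVP in the gas phase that comes to -41.7 kcal/mol. With the geometries unchanged, a better level, ωB97M-V/def2-TZVP, gives this step a reaction energy of -49.3 kcal/mol.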